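Which number is the barrier of this step, when several get quoted for one saddle point?

Start with the drawing: `C[C:8](C)(/[CH:1]=[CH:3]/C1OCCO1)[O:5][C:2]#[N:4]>>C[C:8](C)=[CH:1][C@@H:3](C1OCCO1)[N:4]=[C:2]=[O:5]`. On the left, C8 carries two methyl groups and O5, and O5 carries the cyano group, with C2 triple-bonded to N4. Next to C8 stands C1, doubly bonded to C3, and C3 bears a five-membered ring with two oxygens. On the right, N4 sits on C3, and N4, C2 and O5 make up the isocyanate group. So N4-C3 forms and O5-C8 breaks. C2-O5 rises to a double bond, C8-C1 rises to a double bond, C2-N4 drops to a double bond, and C1-C3 drops to a single bond. The reacting atoms form a ring of six atoms at the transition state.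

The step drawn here, read from left to right, is a [3,3]-sigmatropic rearrangement of an allylic cyanate or thiocyanate to an isocyanate or isothiocyanate.

Now the open questions. How high does the saddle point stand above this reactant? What becomes of that number when other kinds of energy replace the bare electronic energy? What becomes of it when the method changes on the same structures, and when a continuum solvent enters?

Unless something else is named, barriers are counted from the reactant at its lowest located minimum and given in electronic energy, in the gas phase, at ωB97M-V/def2-TZVP//B3LYP-D3(BJ)/def2-SVP. On that footing, the calculation gives a barrier that comes to 16.7 kcal/mol in electronic energy above the reactant at its lowest located minimum at ωB97M-V/def2-TZVP//B3LYP-D3(BJ)/def2-SVP in the gas phase.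

Take the kinds of energy one at a time. Zero-point energy is the vibrational energy that a molecule retains even in its lowest vibrational state. With that term, the step shows a barrier that comes to 15.4 kcal/mol in electronic energy with zero-point energy above the reactant at its lowest located minimum at ωB97M-V/def2-TZVP//B3LYP-D3(BJ)/def2-SVP in the gas phase. Enthalpy brings a barrier that comes to 15.3 kcal/mol in enthalpy above the reactant at its lowest located minimum at ωB97M-V/def2-TZVP//B3LYP-D3(BJ)/def2-SVP in the gas phase. Free energy brings a barrier that comes to 16.1 kcal/mol in free energy (harmonic, 1 atm) above the reactant at its lowest located minimum at ωB97M-V/def2-TZVP//B3LYP-D3(BJ)/def2-SVP in the gas phase. Changing the treatment of the low modes leads to a barrier that comes to 15.6 kcal/mol in free energy (low modes after Grimme, 1 atm) above the reactant at its lowest located minimum at ωB97M-V/def2-TZVP//B3LYP-D3(BJ)/def2-SVP in the gas phase. The other standard state comes next, first with the harmonic treatment, which gives a barrier that comes to 16.1 kcal/mol in free energy (harmonic, 1 M) above the reactant at its lowest located minimum at ωB97M-V/def2-TZVP//B3LYP-D3(BJ)/def2-SVP in the gas phase. With the treatment of the low modes changed once more, the step shows a barrier that comes to 15.6 kcal/mol in free energy (low modes after Grimme, 1 M) above the reactant at its lowest located minimum at ωB97M-V/def2-TZVP//B3LYP-D3(BJ)/def2-SVP in the gas phase.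

The same walk can be made on the method that supplied the geometries. Going from electronic energy to electronic energy with zero-point energy at B3LYP-D3(BJ)/def2-SVP in the gas phase lowers the barrier, counted from the reactant at its lowest located minimum, by 1.3 kcal/mol. Going from electronic energy to enthalpy at B3LYP-D3(BJ)/def2-SVP in the gas phase lowers the barrier, counted from the reactant at its lowest located minimum, by 1.4 kcal/mol. Going from electronic energy to free energy (harmonic, 1 atm) at B3LYP-D3(BJ)/def2-SVP in the gas phase moves the barrier, counted from the reactant at its lowest located minimum, by 0.6 kcal/mol: the two values count as about the same. Going from electronic energy to free energy (harmonic, 1 M) at B3LYP-D3(BJ)/def2-SVP in the gas phase moves the barrier, counted from the reactant at its lowest located minimum, by 0.6 kcal/mol: the two values count as about the same.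

Now keep the structures and change the method. Level after level on the same structures (the saddle point and the minima on both sides, from B3LYP-D3(BJ)/def2-SVP), the barrier in electronic energy above the reactant at its lowest located minimum in the gas phase reads 10.5 kcal/mol at B3LYP-D3(BJ)/def2-SVP, 18.9 kcal/mol at M06-2X/def2-TZVP, 15.3 kcal/mol at ωB97X-D/6-311+G(d,p) and 16.7 kcal/mol at ωB97M-V/def2-TZVP. Each method can also be set against the one that supplied the geometries. With B3LYP-D3(BJ)/def2-SVP as the reference, M06-2X/def2-TZVP//B3LYP-D3(BJ)/def2-SVP gives a barrier, counted from the reactant at its lowest located minimum, that is 8.4 kcal/mol higher, in electronic energy in the gas phase. With B3LYP-D3(BJ)/def2-SVP as the reference, ωB97X-D/6-311+G(d,p)//B3LYP-D3(BJ)/def2-SVP gives a barrier, counted from the reactant at its lowest located minimum, that is 4.8 kcal/mol higher, in electronic energy in the gas phase.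

The surroundings come last, with two continuum models for each of two solvents. Here is the first solvent. At B3LYP-D3(BJ)/def2-SVP, in electronic energy, a conductor-like polarizable continuum model of acetonitrile in place of the gas phase lowers the barrier, counted from the reactant at its lowest located minimum, by 1.9 kcal/mol. At B3LYP-D3(BJ)/def2-SVP, in electronic energy, the SMD (solvation model based on density) continuum model of acetonitrile in place of the gas phase lowers the barrier, counted from the reactant at its lowest located minimum, by 2.2 kcal/mol. Here is the second. At B3LYP-D3(BJ)/def2-SVP, in electronic energy, a conductor-like polarizable continuum model of toluene in place of the gas phase moves the barrier, counted from the reactant at its lowest located minimum, by 0.9 kcal/mol: the two values count as about the same. At B3LYP-D3(BJ)/def2-SVP, in electronic energy, the SMD (solvation model based on density) continuum model of toluene in place of the gas phase lowers the barrier, counted from the reactant at its lowest located minimum, by 1.2 kcal/mol.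

Where does the step lead? The path ends with a -27.0 kcal/mol reaction energy in electronic energy between the minima at the two ends of the path at B3LYP-D3(BJ)/def2-SVP in the gas phase. The calculation also gives a -22.6 kcal/mol reaction energy in electronic energy between the minima at the two ends of the path at ωB97M-V/def2-TZVP//B3LYP-D3(BJ)/def2-SVP in the gas phase.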